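I look at the drawing, `CO[C:5](CCCC/[CH:3]=[CH:1]/[CH:8]=[CH2:7])=[CH2:9]>>CO[C@:5]12CCCC[C@@H:3]1[CH:1]=[CH:8][CH2:7][CH2:9]2`, and start at the reacting atoms. C5 carries a methoxy group and a double bond to the methylene end C9. C3 carries the tether of four methylene groups and a double bond to C1. C1 is joined to C8, and C8 is double-bonded to the methylene end C7. So C3, C1, C8 and C7 make a diene, and the tether ties it to its partner C5-C9. Two bonds form: C7-C9 and C3-C5. C1-C3, C7-C8 and C9-C5 each drop to a single bond, and C8-C1 rises to a double bond. The product has two six-membered rings sharing one bond. At the saddle point the ring fusion is trans.

The step drawn here, read from left to right, is an intramolecular Diels-Alder reaction.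

How high should this climb be? The forecaster reasoned that the pairing was poorly matched. It reasoned that the methoxy group would raise the partner's occupied orbital and weaken its acceptor ability. The forecaster expected no strong donor-acceptor help at the transition state. The forecaster judged that the tether would help the approach at a small cost. It expected a further small cost from the carbon that becomes quaternary. The forecaster concluded that the barrier would sit somewhat above that of a well-activated pair. The forecaster reasoned that trading two pi bonds for two sigma bonds would be strongly exothermic. It expected the new bicycle to keep nearly all of that gain, with a small penalty at the methoxy carbon.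

Now I need energies. Here the level is ωB97M-V/def2-TZVP//B3LYP-D3(BJ)/def2-SVP in the gas phase, energies are told in electronic energy and a barrier is measured from the reactant at its lowest located minimum, save where something else is named.

I start with the bare saddle point, where the calculation finds a barrier of 32.1 kcal/mol in electronic energy above the reactant at its lowest located minimum at ωB97M-V/def2-TZVP//B3LYP-D3(BJ)/def2-SVP in the gas phase. The blind forecast of 27.0 kcal/mol for the barrier in electronic energy above the reactant at its lowest located minimum at ωB97M-V/def2-TZVP//B3LYP-D3(BJ)/def2-SVP in the gas phase was 5.1 kcal/mol too low.

I take zero-point energy next and land on a barrier of 32.6 kcal/mol in electronic energy with zero-point energy above the reactant at its lowest located minimum at ωB97M-V/def2-TZVP//B3LYP-D3(BJ)/def2-SVP in the gas phase. Enthalpy is my next stop, with a barrier of 31.3 kcal/mol in enthalpy above the reactant at its lowest located minimum at ωB97M-V/def2-TZVP//B3LYP-D3(BJ)/def2-SVP in the gas phase. Then comes free energy: the barrier, counted from the reactant at its lowest located minimum, rises by 4.2 kcal/mol when free energy (harmonic, 1 atm) takes the place of electronic energy at B3LYP-D3(BJ)/def2-SVP in the gas phase. That leaves me with a barrier of 36.3 kcal/mol in free energy (harmonic, 1 atm) above the reactant at its lowest located minimum at ωB97M-V/def2-TZVP//B3LYP-D3(BJ)/def2-SVP in the gas phase.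

Low modes need a decision. The treatment after Grimme places each vibration's entropy between that of a harmonic oscillator and that of a free rotor, closer to the rotor the softer the vibration, and it leaves zero-point energy and enthalpy harmonic. With it I reach a barrier of 34.9 kcal/mol in free energy (low modes after Grimme, 1 atm) above the reactant at its lowest located minimum at ωB97M-V/def2-TZVP//B3LYP-D3(BJ)/def2-SVP in the gas phase.

Now I swap the standard state. The harmonic route gives a barrier of 36.3 kcal/mol in free energy (harmonic, 1 M) above the reactant at its lowest located minimum at ωB97M-V/def2-TZVP//B3LYP-D3(BJ)/def2-SVP in the gas phase, and the Grimme route gives a barrier of 34.9 kcal/mol in free energy (low modes after Grimme, 1 M) above the reactant at its lowest located minimum at ωB97M-V/def2-TZVP//B3LYP-D3(BJ)/def2-SVP in the gas phase.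

Where does the count begin? So far it began at the reactant's lowest minimum. The reactant end of the path is a starting point of its own. From there I count a barrier of 27.5 kcal/mol in electronic energy above the minimum at the reactant end of the path at ωB97M-V/def2-TZVP//B3LYP-D3(BJ)/def2-SVP in the gas phase.

The step leads to the product `CO[C@@]12CCC=C[C@H]1CCCC2`. The step closes with a reaction energy that comes to -37.6 kcal/mol in electronic energy between the reactant and the product, each at its lowest located minimum at ωB97M-V/def2-TZVP//B3LYP-D3(BJ)/def2-SVP in the gas phase. The blind forecast of -38.0 kcal/mol for the reaction energy in electronic energy between the reactant and the product, each at its lowest located minimum at ωB97M-V/def2-TZVP//B3LYP-D3(BJ)/def2-SVP in the gas phase was 0.4 kcal/mol too low, which counts as a hit. I read a reaction energy that comes to -36.4 kcal/mol in electronic energy between the minima at the two ends of the path at ωB97M-V/def2-TZVP//B3LYP-D3(BJ)/def2-SVP in the gas phase. I also have a reaction energy that comes to -32.8 kcal/mol in electronic energy between the minima at the two ends of the path at B3LYP-D3(BJ)/def2-SVP in the gas phase.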